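`COC(=O)[CH:4]=[N+:3]=[N-:1].CCCC[C:7]#[CH:9]`

Start with the ring of five atoms in which the bonds change: C4, N3 and N1 from one molecule, C7 and C9 from the other. You can find all five in the reaction as drawn: `COC(=O)[CH:4]=[N+:3]=[N-:1].CCCC[C:7]#[CH:9]>>CCCC[C:7]1=[CH:9][C@H:4](C(=O)OC)[N:3]=[N:1]1`. The step drawn here, read from left to right, is a 1,3-dipolar cycloaddition of a diazo compound to an alkyne.

Take the left side slowly. In the diazo compound, C4 carries the ester group and one hydrogen, and it is doubly bonded to N3, which in turn is doubly bonded to the end atom N1. N3 bears the formal positive charge and N1 the formal negative one. In the alkyne, C7 and C9 share the triple bond; C7 carries the butyl chain and C9 carries a hydrogen.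

Now look at the right side. You find a closed ring in which C4 is joined to C9 and N1 is joined to C7, so two bonds form: C4-C9 and N1-C7. No formal charge remains there. C4-N3 drops to a single bond, C9-C7 is drawn as a double bond, and N3-N1 is drawn double on both sides. C4 keeps its ester group and its hydrogen, and the butyl chain stays on C7.

You need two conventions for the walk along the path. Unless the sentence names something else, read every energy as electronic energy at B3LYP-D3(BJ)/def2-SVP in the gas phase and every barrier as measured from the complex of the two partners. Also, the bond orders are of Wiberg's kind, in the IAO basis and the charges are IAO charges. The path runs in one stage.

So where does the transition state lie? 32% of the stretch of the path in which the bonds change lies before the transition state.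

How high does the path climb to reach it? The calculation gives a barrier that comes to 22.3 kcal/mol in electronic energy above the complex of the two partners at B3LYP-D3(BJ)/def2-SVP in the gas phase. Beside it stands a barrier that comes to 24.2 kcal/mol in electronic energy above the complex of the two partners at ωB97M-V/def2-TZVP//B3LYP-D3(BJ)/def2-SVP in the gas phase.

Is this transition state early or late? Early or late is judged here by the bond orders: on average the two forming bonds have come 28% of their way at the transition state (early under 40%, late over 60%), which makes it early; the place on the way, in per cent of the stretch, is a second measure.

Now keep your eye on the atoms of the two new bonds, C4 with C9 and N1 with C7. What do these pairs show once the path has passed the transition state? 49% of the way along the stretch of the path in which the bonds change, the electronic energy at B3LYP-D3(BJ)/def2-SVP in the gas phase lies 17.1 kcal/mol above the complex of the two partners; C4-C9 measures 1.99 Å (bond order 0.59), N1-C7 measures 2.12 Å (0.49).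

And what do you find for C4-C9 and N1-C7 at the close of the stretch? 99% of the way along that stretch, the energy lies at -29.3 kcal/mol; C4-C9 measures 1.53 Å (bond order 0.99), N1-C7 measures 1.54 Å (0.99).

The path goes on beyond the point at 99% of that stretch: the energy there is still 9.7 kcal/mol above the minimum at the product end of the path. For the whole step the calculation finds a reaction energy that comes to -39.0 kcal/mol in electronic energy between the minima at the two ends of the path at B3LYP-D3(BJ)/def2-SVP in the gas phase.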